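`CC(=O)O[C:8](=[CH2:9])[CH2:2][Se@@:3](C)=[O:6]`

An acetoxy group sits on C8 and a methyl group on Se3 in the step drawn as `CC(=O)O[C:8](=[CH2:9])[CH2:2][Se@@:3](C)=[O:6]>>CC(=O)O[C:8]([CH2:9][O:6][Se:3]C)=[CH2:2]`. As drawn, from left to right, this step is a [2,3]-sigmatropic rearrangement of an allylic sulfoxide or selenoxide (the Mislow-Evans type). The reactant `[CH2:9]=[C:8]([CH2:2][Se@@:3](C)=[O:6])OC(C)=O` is an allylic selenoxide: C8 carries the acetoxy group through its ester oxygen, is doubly bonded to the methylene carbon C9 and singly bonded to the methylene carbon C2, and C2 is attached to Se3. Se3 bears the methyl group, and O6 is drawn on it by a double bond; the drawing specifies the stereocentre at Se3. The product `[CH2:2]=[C:8]([CH2:9][O:6][Se:3]C)OC(C)=O` is a selenenate ester, in which C9 carries O6, O6 is singly bonded to Se3, and Se3 has O6 and the methyl group as its two neighbours. The new bond C9-O6 forms and C2-Se3 breaks. C8-C2 rises to a double bond, C9-C8 drops to a single bond, and Se3-O6 drops to a single bond. At the saddle point the reacting atoms C2, C8, C9, O6 and Se3 form a ring of five atoms. Every structure stays as optimised in the gas phase; a solvent model changes the energy alone; barriers are heights above the reactant at its lowest located minimum; the level is B3LYP-D3(BJ)/def2-SVP throughout, and the kind of energy is electronic. For this step a barrier of 11.7 kcal/mol in the gas phase stands beside one of 13.2 kcal/mol in a conductor-like polarizable continuum model of toluene; the shift with the change of medium is +1.5 kcal/mol. Looking at all 157 counted steps of this class, the shift of the barrier has +1.5 kcal/mol as its median and +1.0 kcal/mol to +1.8 kcal/mol as the span of eight in ten; this step belongs to those counted and lies within that span. Should a further step of the class come up, add 1.5 kcal/mol to the value in the gas phase, and the result estimates that step's barrier in the conductor-like model of toluene; the margin that goes with the estimate is 0.5 kcal/mol, the span's greatest distance from the median; no error of a continuum model is in that margin, only the spread of the shift. For the step at hand, 11.7 kcal/mol plus 1.5 kcal/mol gives 13.2 kcal/mol, the very value computed in the conductor-like model of toluene, to the tenth; the barrier in the gas phase, left as it is, lies 1.5 kcal/mol from the value computed in the conductor-like model of toluene. On the same geometries the more reliable ωB97M-V/def2-TZVP gives this step a gas-phase barrier of 20.4 kcal/mol.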